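`C/[N:9]=[N+:7](\C)[N-:4]C(=O)C(F)(F)F.C[CH:1]=[CH2:6]>>C[N:9]1[N:7](C)[N:4](C(=O)C(F)(F)F)[CH2:6][C@H:1]1C`

`C/[N:9]=[N+:7](\C)[N-:4]C(=O)C(F)(F)F.C[Se][CH:1]=[CH2:6]>>C[Se][C@H:1]1[N:9](C)[N:7](C)[N:4](C(=O)C(F)(F)F)[CH2:6]1`

One class holds both reactions shown: taken from left to right as drawn, either one is a 1,3-dipolar cycloaddition of an azimine to an alkene.

One thing separates the two reactions: C1 of the alkene carries a methyl group in the methyl member and a methylseleno group in the methylseleno member. On the left-hand side of each reaction stand two separate molecules. One is the azimine, the same in both: a chain of three nitrogens, N9, N7 and N4, with a double bond between N9 and N7, a formal positive charge on the middle atom N7, and a formal negative charge on N4, which carries the trifluoroacetyl group. The other is the alkene, with its double bond between C1 and C6; C6 is a plain methylene end. On the right-hand side stands a single molecule, a saturated five-membered ring of three nitrogens and two carbons. Two bonds form: N9-C1 and N4-C6. They tie the two ends of the nitrogen chain to the two alkene carbons. N9-N7 drops to a single bond, and C1-C6 drops to a single bond. The formal charges on N7 and N4 are gone on the right-hand side. The changed group sits directly on C1, one of the atoms whose bonds change. On the left it is attached to a carbon of the double bond; on the right, to the ring carbon bonded to N9 and C6.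

Neither the level nor the medium changes: each number is a reaction energy at B3LYP-D3(BJ)/def2-SVP in the gas phase; neither kind of energy has structures of its own: structures and harmonic frequencies are those of B3LYP-D3(BJ)/def2-SVP; either member's reaction energy is a difference between the separate, relaxed molecules of the two sides: right-hand side less left-hand side; which member has the lower, that is the more negative, reaction energy is said only for differences above 1.0 kcal/mol; each free energy is that of ideal gases at 1 atm and 298.15 K; a product that is one molecule has less free motion than the two reactants had, and only the free energy counts that loss of entropy.

For the reaction energy in electronic energy the calculation returns -44.8 kcal/mol for the methyl member and -42.9 kcal/mol for the methylseleno member; the two differ by 1.9 kcal/mol, with the methyl member the lower.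

The methyl member has a reaction energy of -25.5 kcal/mol in free energy, the methylseleno member one of -25.1 kcal/mol: too close to call, the difference being 0.4 kcal/mol.

The difference, the methylseleno member's reaction energy less the methyl member's, is itself a reaction energy: that of a formal exchange, the methylseleno member's reaction run forwards and the methyl member's run backwards.

From electronic energy to free energy, +19.3 kcal/mol is the shift of the methyl member's reaction energy and +17.8 kcal/mol that of the methylseleno member's; the difference was +1.9 kcal/mol and becomes +0.4 kcal/mol: a change of 1.5 kcal/mol.

In this class, where 289 pairs of 214 reactions are counted, a pair's difference changes by a median of 0.6 kcal/mol, against 19.2 kcal/mol for a reaction energy alone, both as sizes; in eight pairs out of ten the change is 1.0 kcal/mol or less; a lower member is named in electronic energy in 224 pairs; in free energy that member stays lower in 208, gives way in none, and the call is too close in 16; this pair is part of that count.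

On a further pair from this class, no correction is applied: the difference in electronic energy is taken over in free energy, and eight times out of ten that misses by 1.0 kcal/mol or less; in 208 of the 224 ranked pairs the lower member stays the same; the 0.6 kcal/mol of a difference compares with 19.2 kcal/mol for a reaction energy on its own: at least double; whether the harmonic treatment is right in itself, these counts do not say.

This pair's own difference changes by 1.5 kcal/mol between the two settings, outside the rule's 1.0 kcal/mol; and a ranking is possible in electronic energy (the methyl member lower) but not in free energy.

How often such an estimate holds was counted on some computed cases of the class; for further cases it may hold less often.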